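How close does a forecast from the bare structures come to the calculated barrier and transition state of this step?

Let us go slowly, and begin with what the forecaster had. The forecaster could see the structures and the bonds that change, and it saw no number of the calculation. The lengths, the charges and the energies were all hidden from it. The drawn reaction is `Cc1cc(C)c[n:3]c1.[CH2:1]1[O:2][O:7]1>>Cc1cc(C)c[n+:3]([O-:2])c1.[CH2:1]=[O:7]`.

As drawn, from left to right, this step is an oxidation of a pyridine at nitrogen to its N-oxide by a dioxirane.

Partner A is `Cc1c[n:3]cc(C)c1`, which bears N3, and partner B is `[CH2:1]1[O:2][O:7]1`, which bears C1, O2 and O7. Read the drawing atom by atom. Partner A is a six-membered ring with the nitrogen N3 in it and two methyl groups on its carbons. Each carbon that bears a methyl group is separated from N3 by one ring carbon. Partner B is a three-membered ring in which C1 carries two hydrogens and is bonded to both O2 and O7, and O2 is bonded to O7. As drawn, N3-O2 forms, O2-O7 breaks and O2-C1 breaks. O7-C1 rises to a double bond. In the products O2 stays on N3, which now bears a positive formal charge while O2 bears a negative one, and C1 leaves with O7 as formaldehyde.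

From these structures the forecaster pictured the lone pair of N3 attacking O2 along the axis of the oxygen-oxygen bond. It expected the two methyl groups to raise the nucleophilicity of N3 somewhat. The forecaster judged their influence to be modest. The forecaster reasoned that O2-O7 should be by far the weaker of the two bonds that break. It expected O2-C1 to stretch only slightly at the transition state. The forecaster expected a strongly exothermic step with a weak peroxide bond exchanged for a carbonyl and a stable nitrogen-oxygen bond. It concluded that the transition state should be early, that N3-O2 should still be long there and that O2-C1 should stay close to its starting value. The electronic barrier above the complex of the two partners should accordingly be low.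

Now leave the forecast and take the calculation in a plain order: lengths, then bonding, then energies. The computed path opens with O2-O7 measuring 1.49 Å at the reactant end of the path and O2-C1 measuring 1.38 Å. The new bond between nitrogen and oxygen comes in with N3-O2 measuring 1.78 Å at the transition state. The forecast of 2.02 Å for N3-O2 proved 0.24 Å too long. This bond finishes with N3-O2 measuring 1.27 Å at the product end of the path. Back at the transition state, the peroxide bond shows O2-O7 measuring 1.94 Å at the transition state. The carbon-oxygen bond from O2 shows O2-C1 measuring 1.45 Å. The forecast of 1.43 Å for O2-C1 proved 0.02 Å too short, which counts as a hit.

The structure has a single imaginary frequency of 434i cm-1. Of the stretching of the three forming and breaking bonds in the imaginary mode, N3-O2 makes up 49%.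

How far have the bonds come by this point? Bond orders are Wiberg bond orders in the IAO basis and charges are IAO charges, at B3LYP-D3(BJ)/def2-SVP. The calculation has an N3-O2 bond order of 0.51 at the transition state, an O2-O7 bond order of 0.45 and an O2-C1 bond order of 0.84. Beside them stands an O7-C1 bond order of 1.19. Measured against the whole path, N3-O2 stands at 40% of its change in bond order, O2-O7 stands at 55% of its change in bond order and O2-C1 stands at 13% of its change in bond order. At the transition state, O2-O7 is further along than N3-O2, and N3-O2 is further along than O2-C1 at the transition state. The three forming and breaking bonds have made 36% of their change in bond order on average at the transition state. These bonds show a synchronicity of 0.68 at the transition state. The blind forecast that the transition state would be early holds: the saddle point is early.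

Now for the flow of electrons. Partner A has given up 0.49 e of charge at the transition state. N3 shows a charge of -0.28 e on N3 at the reactant end of the path and then a charge of 0.00 e on N3 at the transition state. O7 shows a charge of -0.23 e on O7 at the reactant end of the path and then a charge of -0.49 e on O7 at the transition state. The path has a single stage.

That brings us to the energies, which your question was really about. For these, the level is ωB97M-V/def2-TZVP//B3LYP-D3(BJ)/def2-SVP in the gas phase, the energies are given in electronic energy and a barrier is counted from the complex of the two partners, unless something else is named. The step as a whole brings a reaction energy of -27.3 kcal/mol between the minima at the two ends of the path, in electronic energy at ωB97M-V/def2-TZVP//B3LYP-D3(BJ)/def2-SVP in the gas phase. What does reaching the transition-state shape cost each partner? The electronic distortion energy of partner A at B3LYP-D3(BJ)/def2-SVP in the gas phase, 1.6 kcal/mol, is smaller than that of partner B, 32.6 kcal/mol. The 1.6 kcal/mol of electronic energy to distort partner A, the 32.6 kcal/mol of electronic energy to distort partner B and the electronic interaction energy of -25.6 kcal/mol between them add up to the barrier of 8.6 kcal/mol in electronic energy above the separated molecules at B3LYP-D3(BJ)/def2-SVP in the gas phase. On the orbital side, the gap from the HOMO of partner B to the LUMO of partner A at B3LYP-D3(BJ)/def2-SVP, 6.9 eV, is larger than the gap from the HOMO of partner A to the LUMO of partner B at B3LYP-D3(BJ)/def2-SVP, 5.9 eV. The barrier that your question began with comes to a barrier of 24.0 kcal/mol above the complex of the two partners, in electronic energy at ωB97M-V/def2-TZVP//B3LYP-D3(BJ)/def2-SVP in the gas phase. The blind forecast of 11.0 kcal/mol for the barrier in electronic energy above the complex of the two partners at ωB97M-V/def2-TZVP//B3LYP-D3(BJ)/def2-SVP in the gas phase proved 13.0 kcal/mol too low.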